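`C=C[N:5]([C:4](=C)N)[CH2:1][N:3](N)N`

The ring in which the bonds of this step change holds four atoms at the saddle point, C1, N3, C4 and N5, and the reaction as drawn is `C=C[N:5]([C:4](=C)N)[CH2:1][N:3](N)N>>C=C[N:5]=[CH2:1].C=[C:4](N)[N:3](N)N`. What changes in this step is this: a carbon-nitrogen bond forms, two carbon-nitrogen bonds break and a carbon-nitrogen single bond becomes a double bond; the class of this step holds steps that start from one molecule, taken from a public data set and computed anew, that share one pattern of such changes with it. The sorting looks at the changing bonds and at which of them share an atom, at nothing beyond in the molecule; the members hold up to 10 non-hydrogen atoms. The reactant is one open chain of ten non-hydrogen atoms, with no formal charge drawn on any of them. Its branch point is N5, a tertiary amine nitrogen with three carbon neighbours: a vinyl group, the methylene carbon C1 and the alkene carbon C4. C4 carries an amino group and, by a double bond, a terminal methylene, which gives this carbon two nitrogen neighbours, N5 and the amino nitrogen. C1 has two hydrogens and two nitrogen neighbours, N5 and N3. N3 bears two amino groups through nitrogen-nitrogen bonds, and C1 is its one carbon neighbour. Along the chain, N3 and C4 stand three bonds apart, linked through C1 and N5. In this step N3-C4 forms, C4-N5 breaks, N3-C1 breaks and C1-N5 rises to a double bond. One molecule gives two. In `C=C[N:5]=[CH2:1]` the new feature is the imine double bond C1-N5: N5 bears the vinyl group and C1 is a terminal methylene. In `C=[C:4](N)[N:3](N)N` the new bond is N3-C4, which places the nitrogen with its two amino groups on the alkene carbon beside the amino group. The two barriers told here count from the minimum at the reactant end of the path; in this class one molecule passes through the saddle point; all at B3LYP-D3(BJ)/def2-SVP, geometries and harmonic frequencies too, as an ideal gas at 298.15 K and 1 atm. From electronic to Gibbs free energy a barrier adds three changes: zero-point energy, thermal enthalpy, and entropy times minus the temperature. This step's barrier: 59.8 kcal/mol in electronic energy, 58.6 kcal/mol in free energy; the correction is -1.2 kcal/mol. Four in five of 156 counted steps of the class show a correction from -3.6 kcal/mol to -0.6 kcal/mol, median -1.9 kcal/mol; this step's correction lies inside that range. To estimate a further step of this class, take 1.9 kcal/mol off its electronic barrier and expect to be within 1.7 kcal/mol, as for at least four in five counted steps. Tried on this step: 59.8 kcal/mol with 1.9 kcal/mol taken off comes to 57.9 kcal/mol; the calculation gives 58.6 kcal/mol: 0.7 kcal/mol off, inside the margin.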